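`CO[C:7](=[S:1])[O:9][c:6]1ccc(OC(C)C)cc1`

The bonds to be made and broken, C6-S1 and C6-O9, can be read off the reaction as drawn: `CO[C:7](=[S:1])[O:9][c:6]1ccc(OC(C)C)cc1>>CO[C:7]([S:1][c:6]1ccc(OC(C)C)cc1)=[O:9]`. As drawn, from left to right, this step is a 1,3 shift of an aryl group from oxygen to sulfur in O-aryl thiono compounds.

The reactant, `CO[C:7](=[S:1])[O:9][c:6]1ccc(OC(C)C)cc1`, is built around one central carbon, C7. Three groups stand on C7: a methoxy group, sulfur S1 through a double bond, and oxygen O9 through a single bond. O9 is the link to a benzene ring and joins that ring at C6. The ring has two substituents: O9 at C6, and an isopropoxy group on the ring carbon para to C6. C6 bears no hydrogen. In the reactant, S1 has C7 as its one neighbour, and the path from S1 to C6 runs through C7 and O9, three bonds in all. One molecule goes in and one comes out, and neither carries a formal charge.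

In this step the new C6-S1 bond forms and C6-O9 breaks. C7-S1 drops to a single bond, and O9-C7 rises to a double bond. The product, `CO[C:7](=[O:9])[S:1][c:6]1ccc(OC(C)C)cc1`, is an isomer of the reactant with the ring on sulfur: S1 now bears C6 and C7, and O9 is a carbonyl oxygen bound to C7 alone.

Electronic energies in the gas phase, barriers from the reactant at its lowest located minimum; both levels on geometries from B3LYP-D3(BJ)/def2-SVP. The barrier of this step: 46.3 kcal/mol at B3LYP/def2-SVP; 46.2 kcal/mol at B3LYP-D3(BJ)/def2-SVP; the move, -0.1 kcal/mol. Its class, 253 steps computed alike, has a median of -0.2 kcal/mol for that change, with eight of ten from -0.5 kcal/mol to +0.3 kcal/mol: this step lies inside that span. A small median move, -0.2 kcal/mol: the allowance is what to mind; take what B3LYP/def2-SVP gives for the barrier of a next step computed alike, add the class's median, and the result estimates the B3LYP-D3(BJ)/def2-SVP barrier within an allowance of 0.5 kcal/mol: of the steps counted, eight of ten or more bear that out. Left as they are, this step's two barriers are 0.1 kcal/mol apart; the sum with the median, 46.1 kcal/mol, is 0.1 kcal/mol off, within the allowance. This step belongs to the 253 steps counted.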